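`Fc1ccccc1[C:6]#[N+:2][S-:9].FC(F)(F)[C:3]#[CH:5]`

Bonds to make: C6-C3 forms, and S9-C5 forms. Nothing breaks outright as drawn. The two triple bonds of the reactants, C6-N2 and C3-C5, stay as connections and end up as ring bonds of the product. So five atoms to track: C6, N2 and S9 from one partner, C3 and C5 from the other.

The sulfur-bearing partner is `Fc1ccccc1[C:6]#[N+:2][S-:9]`. Reading along the chain: an aryl ring on C6, a triple bond from C6 to N2, the formal plus charge on N2, and S9 at the end with the formal minus charge. The aryl ring is a phenyl with one fluorine, on the ring carbon right next to the one bonded to C6. S9 carries no substituent.

The other partner is `FC(F)(F)[C:3]#[CH:5]`, trifluoropropyne. C3 is the triple-bond carbon bearing the trifluoromethyl group. C5 is the terminal carbon and bears one hydrogen.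

The product is `Fc1ccccc1-[c:6]1[n:2][s:9][cH:5][c:3]1C(F)(F)F`, an isothiazole. Its ring has five atoms: one sulfur, one nitrogen, three carbons. Going round it: C6, N2, S9, C5, C3, and back to C6. The fluorophenyl group stays on C6, now a ring carbon bonded to N2 and C3. The trifluoromethyl group stays on C3, so the two substituents stand on neighbouring ring atoms. The hydrogen stays on C5, which lies between C3 and S9. N2 and S9 are bonded to each other and carry no substituent, and the drawn product has no formal charges. The fluorine on the aryl ring and the three fluorines of the trifluoromethyl group keep their bonds.

For this reaction's class there is a card, counted over 59 reactions that we computed ourselves; as drawn, each is a 1,3-dipolar cycloaddition of a nitrile sulfide to an alkyne, and each has a path that joins its two ends; all of them vary in the group on the nitrile sulfide's carbon and in the group on the triple bond. Energies are electronic energies at ωB97M-V/def2-TZVP//B3LYP-D3(BJ)/def2-SVP in the gas phase; a barrier counts from the separated molecules. The card's median barrier is 6.8 kcal/mol, and eight of ten of its barriers lie between 5.0 kcal/mol and 13.3 kcal/mol. As an estimate for a member left out, the median of the others has a mean absolute error of 3.2 kcal/mol; for 37% of the members it lies within two kcal/mol. The card's estimate for this reaction, made without it, comes to 7.2 kcal/mol. Its calculated barrier is 6.3 kcal/mol. Against the card's middle eight tenths this barrier lies inside the span. The estimate missed by 0.9 kcal/mol, too high; that is smaller than the card's mean error of 3.2 kcal/mol. At the saddle point, for C6-C3 eight of ten of the card's reactions have 2.31 Å to 2.45 Å, the card estimates 2.40 Å, and the calculation gives 2.41 Å; for S9-C5 eight of ten of the card's reactions have 2.55 Å to 2.75 Å, the card estimates 2.65 Å, and the calculation gives 2.61 Å. The saddle point is early, judged by how far the bond changes have come.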